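The reactant `C/[CH:3]=[CH:6]/[CH2:7][O:9]/[CH:5]=[CH:2]/c1ccccn1` is an allyl vinyl ether. O9 links the methylene carbon C7 of a butenyl chain to the vinyl carbon C5. On the allyl side C7 is joined to C6, and C6 is doubly bonded to C3, which bears a methyl group. On the vinyl side C5 is doubly bonded to C2, which bears a pyridyl ring. In the product `C[C@@H:3]([CH:6]=[CH2:7])[C@H:2](c1ccccn1)[CH:5]=[O:9]` the methyl-bearing C3 and the pyridyl-bearing C2 are neighbours, C5 and O9 make up an aldehyde group, and C6 and C7 make up a vinyl group. Reading one drawing against the other, C2-C3 forms and O9-C7 breaks. C5-O9 rises to a double bond and C7-C6 rises to a double bond, while C2-C5 drops to a single bond and C6-C3 drops to a single bond. The reacting atoms C3, C6, C7, O9, C5 and C2 form a ring of six atoms at the transition state, and its shape is a boat.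

From the structures alone, the forecaster reasoned that the boat arrangement should cost energy through eclipsing of the two fragments. It reasoned further that the conjugation of the pyridyl ring with the vinyl double bond would be given up as C2 becomes tetrahedral, and that this would add to the cost. The forecaster thought that the developing carbonyl group would pull the other way, and that the pyridyl ring could steady whatever character builds up at C2. On timing, the forecaster argued that oxygen should release the allyl fragment readily and that the carbonyl group would form soon, so that the breaking of the carbon-oxygen bond was expected to run in front of carbon-carbon bond formation. The forecaster pictured a central transition state, and it expected a single stage with no intermediate.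

Two conventions come before the numbers: energies are given in electronic energy at B3LYP-D3(BJ)/def2-SVP in the gas phase, unless something else is named, and a barrier is counted from the minimum at the reactant end of the path, and by bond order is meant the Wiberg bond order in the IAO basis. The place to look at the start of the stretch is the pair of atoms that must meet and the ether bond opposite them: at 1% of the stretch of the path in which the bonds change the electronic energy at B3LYP-D3(BJ)/def2-SVP in the gas phase is 16.2 kcal/mol above the minimum at the reactant end of the path, with C2-C3 at 2.76 Å (bond order 0.02), O9-C7 at 1.50 Å (0.85). The top of the path is the next thing to locate, and the transition state comes at 41% of the stretch of the path in which the bonds change. The blind forecast that the transition state would be central holds: judged by how far the bond changes have come, the transition state is central. For the height of that point the calculation gives a 28.3 kcal/mol barrier in electronic energy above the minimum at the reactant end of the path at B3LYP-D3(BJ)/def2-SVP in the gas phase. On the same geometries the second level yields a 35.0 kcal/mol barrier in electronic energy above the minimum at the reactant end of the path at ωB97M-V/def2-TZVP//B3LYP-D3(BJ)/def2-SVP in the gas phase. As to the height, the blind forecast of 31.0 kcal/mol for the barrier in electronic energy above the minimum at the reactant end of the path at B3LYP-D3(BJ)/def2-SVP in the gas phase lies 2.7 kcal/mol over the calculated value. Beyond the top the same two distances are worth reading again, now on the product side: at 76% of the stretch of the path in which the bonds change the electronic energy at B3LYP-D3(BJ)/def2-SVP in the gas phase is 19.5 kcal/mol above the minimum at the reactant end of the path, with C2-C3 at 2.07 Å (bond order 0.62), O9-C7 at 2.43 Å (0.06). How do the two sigma bonds share the path between them? O9-C7 is half changed at 31% of the stretch of the path in which the bonds change, whereas C2-C3 is half changed at 63% of that stretch. Now the sequence: the blind forecast that O9-C7 would change before C2-C3 along the path holds: along the path O9-C7 changes before C2-C3. The forecast that the path would run in one stage holds: the path has a single stage.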